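`O=[S:5]1(=O)[CH2:3][CH:7]=[C:1](c2ncco2)[C@H:8]1c1ccccc1>>O=[S:5]=O.c1ccc(/[CH:8]=[C:1](\c2ncco2)[CH:7]=[CH2:3])cc1`

`N#CC[C:1]1=[CH:7][CH2:3][S:5](=O)(=O)[C@@H:8]1c1ccccc1>>N#CC/[C:1]([CH:7]=[CH2:3])=[CH:8]\c1ccccc1.O=[S:5]=O`

The two reactions shown share their class: either one, taken from left to right as drawn, is a cheletropic loss of sulfur dioxide from a 3-sulfolene to a diene.

The single change between the two structures is the group on C1: an oxazol-2-yl ring in the oxazol-2-yl member, a cyanomethyl group in the cyanomethyl member. The oxazol-2-yl ring is joined to C1 through its carbon between nitrogen and oxygen; in the cyanomethyl group, a methylene carbon is joined to C1 and carries the cyano group. The left-hand side of each reaction is one molecule, built on a five-membered ring of four carbons and one sulfur. The ring runs from S5 through the methylene C3, then C7, C1 and C8, and back to S5. S5 bears two oxygens, C8 bears a phenyl group, and C7 and C1 share the ring's double bond. The right-hand side of each reaction is two molecules: sulfur dioxide, which holds S5, and an open-chain diene with the carbon chain C3, C7, C1, C8. Two bonds break, C3-S5 and C8-S5. C3-C7 rises to a double bond, C1-C8 rises to a double bond, and C7-C1 drops to a single bond. On both sides the changed group stands directly on C1, an atom whose bonds to C7 and C8 change. On the left-hand side, C1 lies next to C8, the ring carbon bonded to S5. On the right-hand side, C1 is an inner carbon of the diene.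

One definition serves both members: right-hand side less left-hand side, taken between the separate, relaxed molecules of the two sides; reaction energies are ranked with their signs, the more negative being the lower, and not ranked at 1.0 kcal/mol or less apart; structures are not part of the comparison: reactants and products are those of B3LYP-D3(BJ)/def2-SVP, and so are the harmonic frequencies; only the kind of energy changes; level and medium stay B3LYP-D3(BJ)/def2-SVP and the gas phase; each free energy is that of ideal gases at 1 atm and 298.15 K; where one molecule becomes two, vibration is traded for the free motion of a further molecule, and the entropy so gained puts the reaction energy in free energy below the electronic one. The reaction energies in electronic energy are 10.3 kcal/mol (the oxazol-2-yl member) and 7.4 kcal/mol (the cyanomethyl member): a difference of 2.9 kcal/mol, and the cyanomethyl member lies lower. Taken in free energy, the reaction energy is -5.8 kcal/mol in the oxazol-2-yl member's case and -8.4 kcal/mol in the cyanomethyl member's; the two differ by 2.6 kcal/mol, with the cyanomethyl member the lower. On paper, the cyanomethyl member's reaction forwards and the oxazol-2-yl member's backwards add up to an exchange, whose energy is the cyanomethyl member's reaction energy less the oxazol-2-yl member's. The oxazol-2-yl member's reaction energy shifts by -16.1 kcal/mol between electronic energy and free energy; the cyanomethyl member's shifts by -15.8 kcal/mol; the difference reads -2.9 kcal/mol in electronic energy and -2.6 kcal/mol in free energy and so changes by 0.3 kcal/mol. From 286 reactions of this class 406 pairs were formed and counted: a reaction energy shifts by 16.4 kcal/mol in the median, a difference by 0.5 kcal/mol (sizes only); eight in ten differences change by 1.0 kcal/mol at most; a lower member can be named in electronic energy in 299 pairs: in free energy the same member is lower in 274, the other in none, and the call is too close in 25; this pair is one of the pairs counted for the class. In the case of one more pair from this class, take the difference in free energy to be its value in electronic energy: within 1.0 kcal/mol of that value eight times out of ten; the lower member stays the lower in 274 of 299 pairs that can be ranked; single reaction energies are shifted at least twice as much, 16.4 kcal/mol against 0.5 kcal/mol in the median; the 1.0 kcal/mol reflects how the differences scatter, not how accurate the harmonic treatment is. Held against that rule, this pair's difference changes by 0.3 kcal/mol, within the rule's 1.0 kcal/mol; the cyanomethyl member stays the lower member, in electronic energy and in free energy.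

How often such an estimate holds was counted on some computed cases of the class; for further cases it may hold less often.

The electronic reaction energies are better taken from ωB97M-V/def2-TZVP, which on the same geometries gives +18.5 kcal/mol for the oxazol-2-yl member and +16.4 kcal/mol for the cyanomethyl member. In free energy that makes +2.4 kcal/mol for the oxazol-2-yl member, which is uphill, not downhill.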